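The groups next to the reacting atoms can be read from the reaction as drawn, `CC(C)(C)[C:5](/[CH:2]=[CH:4]\[O:6][SiH:3](C)C)=[O:9]>>CC(C)(C)/[C:5](=[CH:2]/[CH:4]=[O:6])[O:9][SiH:3](C)C`. Si3 carries one hydrogen and two methyl groups, and in the reactant it sits on O6. O6 is attached to C4, which is joined by a double bond to C2. C2 is joined to C5, the carbonyl carbon, which bears O9 and a tert-butyl group. The O9-Si3 bond forms and the O6-Si3 bond breaks. Along the chain, C2-C4 drops to a single bond, C5-C2 rises to a double bond, C4-O6 rises to a double bond and O9-C5 drops to a single bond.

The step drawn here, read from left to right, is a 1,5-shift of a silyl group between the two oxygens of a silyl enol ether of a 1,3-dicarbonyl compound.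

The forecaster pictured silicon bound to both oxygens at once at the saddle point. The forecaster reasoned that silicon would tolerate this expansion of its coordination. It reasoned that the pi electrons would stay delocalised through the chain during the migration. The forecaster thought that the hydrogen on silicon should make the centre more electrophilic and help O9 come in. The forecaster expected the product to lie above the reactant. It reasoned that the ketone carbonyl would give way to a weaker aldehyde carbonyl. The forecaster also expected a penalty from placing the silyloxy group on the carbon that bears the tert-butyl group.

What follows is electronic energy at ωB97M-V/def2-TZVP on geometries from B3LYP-D3(BJ)/def2-SVP in the gas phase wherever nothing else is named, with each barrier counted from the reactant at its lowest located minimum.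

How high is the saddle point? The calculation finds a barrier in electronic energy above the reactant at its lowest located minimum at ωB97M-V/def2-TZVP//B3LYP-D3(BJ)/def2-SVP in the gas phase that comes to 8.2 kcal/mol. The blind forecast of 18.0 kcal/mol for the barrier in electronic energy above the reactant at its lowest located minimum at ωB97M-V/def2-TZVP//B3LYP-D3(BJ)/def2-SVP in the gas phase was 9.8 kcal/mol too high.

That figure is one of several valid ways to quote the same saddle point. Zero-point energy brings a barrier in electronic energy with zero-point energy above the reactant at its lowest located minimum at ωB97M-V/def2-TZVP//B3LYP-D3(BJ)/def2-SVP in the gas phase that comes to 8.2 kcal/mol. The enthalpy of activation is the enthalpy difference between saddle point and reactant: the electronic energy difference plus the zero-point and thermal corrections, with entropy left out. Here the climb comes out as a barrier in enthalpy above the reactant at its lowest located minimum at ωB97M-V/def2-TZVP//B3LYP-D3(BJ)/def2-SVP in the gas phase that comes to 7.4 kcal/mol. The harmonic treatment yields a barrier in free energy (harmonic, 1 atm) above the reactant at its lowest located minimum at ωB97M-V/def2-TZVP//B3LYP-D3(BJ)/def2-SVP in the gas phase that comes to 9.3 kcal/mol. Treating the low modes after Grimme yields a barrier in free energy (low modes after Grimme, 1 atm) above the reactant at its lowest located minimum at ωB97M-V/def2-TZVP//B3LYP-D3(BJ)/def2-SVP in the gas phase that comes to 9.0 kcal/mol. Changing the standard state for that treatment leaves a barrier in free energy (low modes after Grimme, 1 M) above the reactant at its lowest located minimum at ωB97M-V/def2-TZVP//B3LYP-D3(BJ)/def2-SVP in the gas phase that comes to 9.0 kcal/mol.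

The next question is what other levels of theory give for the same structures. With the saddle point and the minima on both sides kept as optimised at B3LYP-D3(BJ)/def2-SVP, the barrier in electronic energy above the reactant at its lowest located minimum in the gas phase comes to 8.7 kcal/mol at B3LYP-D3(BJ)/def2-SVP, 7.2 kcal/mol at PBE0-D3(BJ)/def2-SVP, 9.0 kcal/mol at ωB97X-D/def2-SVP and 8.2 kcal/mol at ωB97M-V/def2-TZVP. Set against B3LYP-D3(BJ)/def2-SVP, PBE0-D3(BJ)/def2-SVP//B3LYP-D3(BJ)/def2-SVP lowers the barrier, counted from the reactant at its lowest located minimum, by 1.5 kcal/mol, both in electronic energy in the gas phase. Set against B3LYP-D3(BJ)/def2-SVP, ωB97X-D/def2-SVP//B3LYP-D3(BJ)/def2-SVP moves the barrier, counted from the reactant at its lowest located minimum, by 0.3 kcal/mol, which counts as about the same, both in electronic energy in the gas phase.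

The last question is where the step leads, which is to `C[SiH](C)O/C(=C\C=O)C(C)(C)C`. The path ends with a reaction energy of 0.1 kcal/mol in electronic energy between the minima at the two ends of the path at ωB97M-V/def2-TZVP//B3LYP-D3(BJ)/def2-SVP in the gas phase. Its counterpart is a reaction energy of -0.1 kcal/mol in electronic energy between the minima at the two ends of the path at B3LYP-D3(BJ)/def2-SVP in the gas phase. The separated species show a reaction energy of 0.1 kcal/mol in electronic energy between the separate, relaxed molecules of the two sides at ωB97M-V/def2-TZVP//B3LYP-D3(BJ)/def2-SVP in the gas phase. The blind forecast of 3.0 kcal/mol for the reaction energy in electronic energy between the separate, relaxed molecules of the two sides at ωB97M-V/def2-TZVP//B3LYP-D3(BJ)/def2-SVP in the gas phase was 2.9 kcal/mol too high.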